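How far along its path does the saddle point of this step lie, and where does it stand among the steps of its class?

At the reactant end of the path, before any bond has started to change, the two molecules are the ones on the left of this reaction: `[CH2:7]=[N+:1]=[N-:4].COC(=O)[C:6]#[N:9]>>COC(=O)[C:6]1=[N:9][N:4]=[N:1][CH2:7]1`. As drawn, from left to right, this step is a 1,3-dipolar cycloaddition of a diazo compound to a nitrile.

The first molecule, `[CH2:7]=[N+:1]=[N-:4]`, is diazomethane, a chain of three heavy atoms. C7 is its carbon end and carries two hydrogens and no other group. N1 is the central nitrogen and bears the formal positive charge, while N4 is the terminal nitrogen and bears the formal negative charge. The chain is drawn with two double bonds, C7-N1 and N1-N4.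

The second molecule, `COC(=O)[C:6]#[N:9]`, is methyl cyanoformate. Its cyano group holds C6 and N9, joined by a triple bond. N9 is a terminal atom and bears no substituent. C6 has one further bond, to the carbonyl carbon of a methyl ester group, so the ester stands directly on a reacting atom. The two oxygens and the methyl group of the ester carry no labels, and they are the same on both sides of the reaction.

Two bonds form in this step. C7-C6 is a new bond between the two carbons, and N4-N9 is a new bond between the two terminal nitrogens. At the saddle point, the reacting atoms C7, N1, N4, N9 and C6 form a ring of five atoms. In the same step, C7-N1 drops to a single bond and C6-N9 drops to a double bond. N1-N4 is drawn as a double bond on both sides of the reaction.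

The product, `COC(=O)[C:6]1=[N:9][N:4]=[N:1][CH2:7]1`, is a five-membered ring of two carbons and three nitrogens, and it is drawn with no formal charges. In it, C7 is a ring methylene bonded to N1 and C6. C6 still bears the ester group and is doubly bonded to N9. N9 is singly bonded to N4, and N4 is doubly bonded to N1, which closes the ring through C7.

At B3LYP-D3(BJ)/def2-SVP in the gas phase: electronic energies, counted from the complex of the two partners; a bond's progress is the share made of its change in Wiberg bond order between the path's two ends. This step's barrier is 15.1 kcal/mol and its reaction energy -11.9 kcal/mol. The saddle point in numbers: C7-C6 2.00 Å (bond order 0.42) and N4-N9 2.46 Å (bond order 0.22). On the mean the two forming bonds have come 31% of their way at the saddle point; the 53 steps of its class computed alike show a median of 33%, eight of ten between 28% and 37%: this step lies inside that span. Of these steps the half with a reaction energy of -10.0 kcal/mol or under has its saddle points at a median of 31%, the other half at 36%: in this class the bonds have come less far at the saddle points of the more downhill steps; this step is of the more downhill half. Three classes computed alike, in the order of their median reaction energies, each with that median and with the median of how far the bonds have come at its saddle points: an intramolecular Diels-Alder reaction, 342 steps: -36.4 kcal/mol, 35%; a Wolff rearrangement, 103 steps: -23.2 kcal/mol, 40%; this step's class, 53 steps: -10.0 kcal/mol, 33%. Of every 100 steps of this step's class 55 have the bond in C7-C6's place further along at the saddle point, 0 the one in N4-N9's place, and in 45 the two are level or no call can be made; in this step C7-C6 is the further along. A next step of this step's class has 5 points to allow for around the class's median: eight of ten or more of its steps keep within that; less far the more downhill that next step is. At the more reliable ωB97M-V/def2-TZVP the median reaction energy for the Wolff rearrangement would be about -33 kcal/mol in place of -23.2 kcal/mol.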